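Look at what sits on the reacting atoms. In the ketene `O=[C:8]=[CH:9]Cl`, C9 carries a chlorine and a hydrogen, and C8 carries the oxygen of the ketene. In the aldehyde `C[Si](C)(C)OC[CH:3]=[O:6]`, C3 carries a hydrogen and a methylene group, and the oxygen on that methylene bears the trimethylsilyl group. O6 is the aldehyde oxygen.

Two new bonds are needed, C9-C3 and C8-O6. C9-C8 drops to a single bond, and so does C3-O6. The product as drawn holds a four-membered ring with a carbonyl group. Its ring atoms are C3, C9, C8 and O6, and the chlorine stays on C9.

For anyone planning to make this ring, the obvious questions are practical ones. How high is the barrier between these two partners? How much does that number depend on the level used to get it?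

The saddle point and the minima on both sides were optimised at B3LYP-D3(BJ)/def2-SVP. Every other level here is a single point on those geometries. Unless a number says otherwise, the level is B3LYP-D3(BJ)/def2-SVP in the gas phase and the energies are given in electronic energy, unless something else is named; a barrier is counted from the separated molecules.

The optimised structures give a barrier in electronic energy above the separated molecules at B3LYP-D3(BJ)/def2-SVP in the gas phase that comes to 10.3 kcal/mol. The first single point gives a barrier in electronic energy above the separated molecules at M06-2X/6-311+G(d,p)//B3LYP-D3(BJ)/def2-SVP in the gas phase that comes to 14.9 kcal/mol. The second brings a barrier in electronic energy above the separated molecules at PBE0-D3(BJ)/def2-TZVP//B3LYP-D3(BJ)/def2-SVP in the gas phase that comes to 10.3 kcal/mol. The third brings a barrier in electronic energy above the separated molecules at ωB97X-D/def2-TZVP//B3LYP-D3(BJ)/def2-SVP in the gas phase that comes to 16.6 kcal/mol.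

Now the far end of the step, the ring product against the two starting molecules. The optimised structures give a reaction energy of -40.7 kcal/mol in electronic energy between the separate, relaxed molecules of the two sides at B3LYP-D3(BJ)/def2-SVP in the gas phase. The first single point gives a reaction energy of -40.9 kcal/mol in electronic energy between the separate, relaxed molecules of the two sides at M06-2X/6-311+G(d,p)//B3LYP-D3(BJ)/def2-SVP in the gas phase. The second brings a reaction energy of -43.8 kcal/mol in electronic energy between the separate, relaxed molecules of the two sides at PBE0-D3(BJ)/def2-TZVP//B3LYP-D3(BJ)/def2-SVP in the gas phase. The third brings a reaction energy of -39.9 kcal/mol in electronic energy between the separate, relaxed molecules of the two sides at ωB97X-D/def2-TZVP//B3LYP-D3(BJ)/def2-SVP in the gas phase.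

Back to the barrier, and to the question of how far each single point stands from the number at the level of the geometry. For the first single point, in electronic energy in the gas phase, the change from B3LYP-D3(BJ)/def2-SVP to M06-2X/6-311+G(d,p)//B3LYP-D3(BJ)/def2-SVP raises the barrier, counted from the separated molecules, by 4.6 kcal/mol. For the second, in electronic energy in the gas phase, the change from B3LYP-D3(BJ)/def2-SVP to PBE0-D3(BJ)/def2-TZVP//B3LYP-D3(BJ)/def2-SVP moves the barrier, counted from the separated molecules, by 0.1 kcal/mol, which counts as about the same. And for the third, in electronic energy in the gas phase, the change from B3LYP-D3(BJ)/def2-SVP to ωB97X-D/def2-TZVP//B3LYP-D3(BJ)/def2-SVP raises the barrier, counted from the separated molecules, by 6.2 kcal/mol.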